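The bonds to be made and broken are read from the labels of `CO[C:7](=[S:5])[O:3][c:1]1ccc(COC(C)=O)cc1>>CO[C:7]([S:5][c:1]1ccc(COC(C)=O)cc1)=[O:3]`: C1-S5 forms and C1-O3 breaks. The step drawn here, read from left to right, is a 1,3 shift of an aryl group from oxygen to sulfur in O-aryl thiono compounds. The ring carbon C1 starts on O3 and ends on S5, and both of these atoms stay attached to C7, which keeps its methoxy group. O3-C7 rises to a double bond, and C7-S5 drops to a single bond. The ester side chain on the ring stands outside the reacting atoms.

How high is the barrier to this step, and how many numbers may carry that name once the kind of energy and the starting point are spelled out? The level is ωB97M-V/def2-TZVP//B3LYP-D3(BJ)/def2-SVP in the gas phase, the energies are given in electronic energy and a barrier is counted from the reactant at its lowest located minimum, unless something else is named. The saddle point then stands at a 45.0 kcal/mol barrier above the reactant at its lowest located minimum, in electronic energy at ωB97M-V/def2-TZVP//B3LYP-D3(BJ)/def2-SVP in the gas phase.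

What becomes of this figure as further terms enter, one kind of energy after the other? Zero-point energy is the vibrational energy that a molecule keeps even in its lowest vibrational state. With this term included, the saddle point has a 43.3 kcal/mol barrier above the reactant at its lowest located minimum, in electronic energy with zero-point energy at ωB97M-V/def2-TZVP//B3LYP-D3(BJ)/def2-SVP in the gas phase. Enthalpy brings a 43.2 kcal/mol barrier above the reactant at its lowest located minimum, in enthalpy at ωB97M-V/def2-TZVP//B3LYP-D3(BJ)/def2-SVP in the gas phase. Free energy brings a 44.7 kcal/mol barrier above the reactant at its lowest located minimum, in free energy (harmonic, 1 atm) at ωB97M-V/def2-TZVP//B3LYP-D3(BJ)/def2-SVP in the gas phase. The treatment of low modes enters with a 43.7 kcal/mol barrier above the reactant at its lowest located minimum, in free energy (low modes after Grimme, 1 atm) at ωB97M-V/def2-TZVP//B3LYP-D3(BJ)/def2-SVP in the gas phase. The standard state comes in with a 44.7 kcal/mol barrier above the reactant at its lowest located minimum, in free energy (harmonic, 1 M) at ωB97M-V/def2-TZVP//B3LYP-D3(BJ)/def2-SVP in the gas phase and a 43.7 kcal/mol barrier above the reactant at its lowest located minimum, in free energy (low modes after Grimme, 1 M) at ωB97M-V/def2-TZVP//B3LYP-D3(BJ)/def2-SVP in the gas phase.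

From where is all this counted? The molecule has a lowest minimum, the zero used so far, and the path has a minimum at its reactant end, a starting point of its own. The path itself carries a 41.2 kcal/mol barrier above the minimum at the reactant end of the path, in electronic energy at ωB97M-V/def2-TZVP//B3LYP-D3(BJ)/def2-SVP in the gas phase.

Where does the step lead? The calculation finds a -16.4 kcal/mol reaction energy between the minima at the two ends of the path, in electronic energy at B3LYP-D3(BJ)/def2-SVP in the gas phase. The step has a -18.3 kcal/mol reaction energy between the minima at the two ends of the path, in electronic energy at ωB97M-V/def2-TZVP//B3LYP-D3(BJ)/def2-SVP in the gas phase.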